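Two bonds carry the step in `O=[N+]([O-])c1cccc([C@@H:1]([C:9]#[CH:5])[O:8][CH:3]=[CH2:6])c1`: C6-C5 forms, and O8-C1 breaks. C6 is the methylene end of the vinyl ether, C5 the hydrogen-bearing end of the alkyne, and C1 the carbon that holds the nitrophenyl ring. Around these two events the drawn bonds shift. C3-O8 rises to a double bond, and C1-C9 rises to a double bond. C6-C3 drops to a single bond, and the triple bond C9-C5 is drawn double in the product. The result is the allene aldehyde `O=[N+]([O-])c1cccc([CH:1]=[C:9]=[CH:5][CH2:6][CH:3]=[O:8])c1`. At the transition state the reacting atoms C1, C9, C5, C6, C3 and O8 form a ring of six atoms. Only one molecule takes part. How high is the saddle point, and which quantity is meant by that height? A convention comes before any value: unless something else is named, an energy here is an electronic energy at ωB97M-V/def2-TZVP on geometries from B3LYP-D3(BJ)/def2-SVP in the gas phase, and a barrier is counted from the reactant at its lowest located minimum. On that footing the computed climb is a 30.1 kcal/mol barrier in electronic energy above the reactant at its lowest located minimum at ωB97M-V/def2-TZVP//B3LYP-D3(BJ)/def2-SVP in the gas phase.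

What does each further kind of energy do to this value? With the vibrational ground level included, going from electronic energy to electronic energy with zero-point energy at B3LYP-D3(BJ)/def2-SVP in the gas phase lowers the barrier, counted from the reactant at its lowest located minimum, by 1.8 kcal/mol. The corresponding value is a 28.3 kcal/mol barrier in electronic energy with zero-point energy above the reactant at its lowest located minimum at ωB97M-V/def2-TZVP//B3LYP-D3(BJ)/def2-SVP in the gas phase. For the thermal step, going from electronic energy to enthalpy at B3LYP-D3(BJ)/def2-SVP in the gas phase lowers the barrier, counted from the reactant at its lowest located minimum, by 2.0 kcal/mol. In that kind of energy the calculation finds a 28.1 kcal/mol barrier in enthalpy above the reactant at its lowest located minimum at ωB97M-V/def2-TZVP//B3LYP-D3(BJ)/def2-SVP in the gas phase. As for the next kind, going from electronic energy to free energy (harmonic, 1 atm) at B3LYP-D3(BJ)/def2-SVP in the gas phase lowers the barrier, counted from the reactant at its lowest located minimum, by 1.4 kcal/mol. The harmonic result is a 28.7 kcal/mol barrier in free energy (harmonic, 1 atm) above the reactant at its lowest located minimum at ωB97M-V/def2-TZVP//B3LYP-D3(BJ)/def2-SVP in the gas phase. The standard state of a free energy for dissolved species is a fixed reference concentration of one mole per litre for every species, in place of the reference pressure used for gases. What does the change of standard state do here? The optimised structures then give a 28.7 kcal/mol barrier in free energy (harmonic, 1 M) above the reactant at its lowest located minimum at ωB97M-V/def2-TZVP//B3LYP-D3(BJ)/def2-SVP in the gas phase.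

From where is the count taken? The reactant has a lowest minimum, and the path from the saddle point ends in a minimum of its own on the reactant side. For the same saddle point there is also a 29.5 kcal/mol barrier in electronic energy above the minimum at the reactant end of the path at ωB97M-V/def2-TZVP//B3LYP-D3(BJ)/def2-SVP in the gas phase. What remains is the treatment of the low vibrational modes, which yields a 28.7 kcal/mol barrier in free energy (low modes after Grimme, 1 atm) above the reactant at its lowest located minimum at ωB97M-V/def2-TZVP//B3LYP-D3(BJ)/def2-SVP in the gas phase.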